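In `[N-:2]=[N+:1]=[O:5].CC(C)[C:9](C)=[CH2:8]>>CC(C)[C@@:9]1(C)[O:5][N:1]=[N:2][CH2:8]1` two bonds have to be made, O5-C9 and N2-C8, and none is drawn as breaking outright. O5-N1 drops to a single bond, and so does C9-C8. C9 carries a methyl group and an isopropyl group, and O5, N1, N2, C8 and C9 make up a ring of five atoms in the product.

As drawn, from left to right, this step is a 1,3-dipolar cycloaddition of nitrous oxide to an alkene.

Before trusting any one figure for the climb over this saddle point, a sceptic has to ask what that figure stands for. Which kind of energy is meant? From which zero is it counted?

Energies are given in electronic energy at ωB97M-V/def2-TZVP//B3LYP-D3(BJ)/def2-SVP in the gas phase and a barrier is counted from the separated molecules, unless something else is named. For this step, the calculation finds a barrier that comes to 27.5 kcal/mol in electronic energy above the separated molecules at ωB97M-V/def2-TZVP//B3LYP-D3(BJ)/def2-SVP in the gas phase.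

What does zero-point energy do to that figure? With it included, the step has a barrier that comes to 28.5 kcal/mol in electronic energy with zero-point energy above the separated molecules at ωB97M-V/def2-TZVP//B3LYP-D3(BJ)/def2-SVP in the gas phase. At B3LYP-D3(BJ)/def2-SVP in the gas phase, electronic energy with zero-point energy in place of electronic energy moves the barrier, counted from the separated molecules, by 1.0 kcal/mol: the two values count as about the same.

Enthalpy is the next thing to check. Here the step shows a barrier that comes to 27.6 kcal/mol in enthalpy above the separated molecules at ωB97M-V/def2-TZVP//B3LYP-D3(BJ)/def2-SVP in the gas phase. At B3LYP-D3(BJ)/def2-SVP in the gas phase, enthalpy in place of electronic energy moves the barrier, counted from the separated molecules, by 0.1 kcal/mol: the two values count as about the same.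

And free energy? The computed climb comes out as a barrier that comes to 40.0 kcal/mol in free energy (harmonic, 1 atm) above the separated molecules at ωB97M-V/def2-TZVP//B3LYP-D3(BJ)/def2-SVP in the gas phase. At B3LYP-D3(BJ)/def2-SVP in the gas phase, free energy (harmonic, 1 atm) in place of electronic energy raises the barrier, counted from the separated molecules, by 12.5 kcal/mol.

Does the treatment of low modes matter? Next comes a barrier that comes to 39.8 kcal/mol in free energy (low modes after Grimme, 1 atm) above the separated molecules at ωB97M-V/def2-TZVP//B3LYP-D3(BJ)/def2-SVP in the gas phase.

Each dissolved species has its free energy counted at a fixed reference concentration, and that concentration is the standard state. A change of standard state brings a barrier that comes to 38.1 kcal/mol in free energy (harmonic, 1 M) above the separated molecules at ωB97M-V/def2-TZVP//B3LYP-D3(BJ)/def2-SVP in the gas phase. Its counterpart is a barrier that comes to 37.9 kcal/mol in free energy (low modes after Grimme, 1 M) above the separated molecules at ωB97M-V/def2-TZVP//B3LYP-D3(BJ)/def2-SVP in the gas phase.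

One question is still open: where does the count start? The two partners also form a complex, and that minimum is a second zero. Counted from it, the step has a barrier that comes to 30.2 kcal/mol in electronic energy above the complex of the two partners at ωB97M-V/def2-TZVP//B3LYP-D3(BJ)/def2-SVP in the gas phase. The free-energy counterpart is a barrier that comes to 34.1 kcal/mol in free energy (harmonic, 1 M) above the complex of the two partners at ωB97M-V/def2-TZVP//B3LYP-D3(BJ)/def2-SVP in the gas phase.

How far apart do the two zeros lie? Counted from the complex of the two partners the barrier in electronic energy at B3LYP-D3(BJ)/def2-SVP in the gas phase is 4.1 kcal/mol higher than counted from the separated molecules. Keep basis-set superposition in mind: with a double-zeta basis, partners that sit close use each other's basis functions, so the complex and the saddle point both come out a few kcal/mol too low relative to the separated molecules.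

Where does the step lead? The path shows a reaction energy that comes to -6.0 kcal/mol in electronic energy between the minima at the two ends of the path at B3LYP-D3(BJ)/def2-SVP in the gas phase. The step has a reaction energy that comes to -11.9 kcal/mol in electronic energy between the minima at the two ends of the path at ωB97M-V/def2-TZVP//B3LYP-D3(BJ)/def2-SVP in the gas phase.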